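`CO[C:6](=[S:1])[O:8][c:2]1ccc(C(F)(F)F)cc1`

A methoxy group sits on C6 and a ring carrying a trifluoromethyl group is bonded through C2, in the step drawn as `CO[C:6](=[S:1])[O:8][c:2]1ccc(C(F)(F)F)cc1>>CO[C:6]([S:1][c:2]1ccc(C(F)(F)F)cc1)=[O:8]`. The step drawn here, read from left to right, is a 1,3 shift of an aryl group from oxygen to sulfur in O-aryl thiono compounds. On the left stands a neutral molecule in which the carbon C6 has three partners: the oxygen of the methoxy group, the doubly bonded sulfur S1, and the singly bonded oxygen O8. O8 is the bridge between C6 and the ring carbon C2, while S1 is terminal, bonded to C6 alone. C2 carries no hydrogen: its neighbours on this side are two ring carbons and O8. The trifluoromethyl group stands on the ring carbon para to C2. On the right stands a neutral isomer of that molecule, with the same atoms joined in another way. C6 there has the methoxy oxygen, a doubly bonded O8 and a singly bonded S1 as its partners. S1 is now the bridge between C6 and C2, and O8 is terminal. The chain of O8, C6 and S1 connects the two ends of the shift, with C2 bonded to one end on the left and to the other end on the right. The new bond on the product side is C2-S1, and the bond that is gone is C2-O8. In the same step, O8-C6 rises to a double bond and C6-S1 drops to a single bond. Electronic energies in the gas phase are used throughout; the two levels differ in how the energy is computed, not in the structures: the geometries are those of B3LYP-D3(BJ)/def2-SVP; a reaction energy is the difference between the reactant and the product, each at its lowest located minimum. This step's reaction energy is -13.2 kcal/mol at M06-2X/def2-TZVP and -14.4 kcal/mol at ωB97M-V/def2-TZVP: the reaction energy shifts by -1.2 kcal/mol. In this class, with 253 steps counted, the shift has its median at -1.2 kcal/mol; -1.5 kcal/mol to -1.1 kcal/mol holds eight of ten; among those counted, this step lies inside that span. For a further step in this class, the reaction energy at ωB97M-V/def2-TZVP is estimated as the one at M06-2X/def2-TZVP less 1.2 kcal/mol, give or take 0.3 kcal/mol, as far as that span reaches from the median; what the margin covers is the shift's spread among the counted steps, not the error of either level. On this step -13.2 kcal/mol less 1.2 kcal/mol gives -14.4 kcal/mol, which is the value computed at ωB97M-V/def2-TZVP to the tenth; if the 1.2 kcal/mol is left out, the gap comes to 1.2 kcal/mol.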